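Let us start with what the drawing gives us: `C[n:6]1[n:1][c:4](-c2cccc(C#N)c2)[o:8][c:2]1=O>>C[N-:6][N+:1]#[C:4]c1cccc(C#N)c1.O=[C:2]=[O:8]`. C4 carries the 3-cyanophenyl ring, N6 carries the methyl group, and C2 carries the carbonyl oxygen. The second reaction on the board is `C[n:6]1[n:1][c:4](-c2ccc(Br)cc2)[o:8][c:2]1=O>>C[N-:6][N+:1]#[C:4]c1ccc(Br)cc1.O=[C:2]=[O:8]`. Here C4 carries the 4-bromophenyl ring, and everything else stays as drawn. In each reaction two bonds break, C4-O8 and N6-C2, and carbon dioxide leaves. The one change sits out on the aryl ring: a cyano group meta to the ring carbon that bears C4 in one member, a bromine para to that carbon in the other. Neither group stands on a reacting atom or next to one.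

The forecaster reasoned that both groups would act through the ring onto C4. It pictured C4 as a terminus of mixed character at the transition state, electron-poor in part and carbanionic in part. The forecaster expected any substituent effect to be small because the aryl ring would conjugate with C4 in both the reactant and the transition state. It reasoned that the meta cyano group would act almost purely by induction, and that its two effects on C4 would nearly cancel. The forecaster thought that the para bromine would be nearly neutral too, with weak induction set against weak donation. The forecaster concluded that the two barriers would come out about the same.

Energies are given in electronic energy at ωB97M-V/def2-TZVP//B3LYP-D3(BJ)/def2-SVP in the gas phase, unless something else is named, and a barrier is counted from the minimum at the reactant end of the path. On the barriers themselves, the blind forecast that the two barriers would come out about the same does not hold: the barrier in electronic energy above the minimum at the reactant end of the path at ωB97M-V/def2-TZVP//B3LYP-D3(BJ)/def2-SVP in the gas phase for the 3-cyanophenyl member, 62.5 kcal/mol, is higher than that for the 4-bromophenyl member, 61.4 kcal/mol. The blind forecast of 0.7 kcal/mol for the gap between the two barriers in electronic energy above the minimum at the reactant end of the path at ωB97M-V/def2-TZVP//B3LYP-D3(BJ)/def2-SVP in the gas phase came out 0.4 kcal/mol too small. Going from one member to the other in the calculation, the barrier in electronic energy above the minimum at the reactant end of the path at ωB97M-V/def2-TZVP//B3LYP-D3(BJ)/def2-SVP in the gas phase of the 3-cyanophenyl member lies 1.1 kcal/mol above that of the 4-bromophenyl member.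

Now we look at the two transition states. By bond order is meant the Wiberg bond order in the IAO basis, by charge the IAO charge, at B3LYP-D3(BJ)/def2-SVP. The aryl ring hangs on C4. We take C4-O8 and set it beside N6-C2. At the transition state of the 3-cyanophenyl member, C4-O8 is further along than N6-C2. We turn to the other member: C4-O8 is further along than N6-C2 at the transition state of the 4-bromophenyl member.

How far along the path does each saddle point stand? The transition state is late in both members. We then set the rest of the two saddle points side by side. The two members are about the same in the mean share of their change in bond order that the two breaking bonds have made, the charge on C4, the charge on N6, the charge on C2, the charge on O8 and the synchronicity, all at the transition state.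

Where does the step end? The reaction energy in electronic energy between the minima at the two ends of the path at ωB97M-V/def2-TZVP//B3LYP-D3(BJ)/def2-SVP in the gas phase for the 4-bromophenyl member, 49.2 kcal/mol, and that for the 3-cyanophenyl member, 49.0 kcal/mol, are about the same.

Last on the board, from the calculation, we write a barrier of 55.9 kcal/mol in electronic energy above the minimum at the reactant end of the path at B3LYP-D3(BJ)/def2-SVP in the gas phase for the 3-cyanophenyl member. Beside it we write a barrier of 55.1 kcal/mol in electronic energy above the minimum at the reactant end of the path at B3LYP-D3(BJ)/def2-SVP in the gas phase for the 4-bromophenyl member.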